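The bonds to be made and broken stand in the drawn reaction `C[C:7]#[N+:5][C-:2](c1ccoc1)[CH:8]=[C:9](C)[CH3:3]>>C/[CH:7]=[N:5]/[C:2](c1ccoc1)=[CH:8]\[C:9](C)=[CH2:3]`: H3-C7 is the new bond, and H3-C3 is lost. As drawn, from left to right, this step is a [1,6] shift of hydrogen from a methyl group, cis to the dipole on the far carbon of the vinyl group, to the nitrile carbon of a C-vinyl nitrile ylide, giving a 2-azatriene. C3 and C7 are the two ends of one chain of six atoms, which runs C3, C9, C8, C2, N5, C7. The reactant is neutral overall and bears two formal charges, a plus on N5 and a minus on C2, and its chain holds a carbon-nitrogen triple bond at one end and a carbon-carbon double bond in the middle. At the C3 end, H3 belongs to one of the two methyl groups on C9. At the other end, the nitrile carbon C7 carries a methyl group of its own, and C2 in the middle of the chain carries a furan ring through a beta carbon of that ring. The product has no formal charges. The former H3 is bonded to C7 on this side, and the carbon-nitrogen triple bond is drawn as a double bond. C3-C9 rises to a double bond, which makes C3 a methylene end. C9-C8 drops to a single bond. C8-C2 rises to a double bond. The chain of the product holds three double bonds, each separated from the next by one single bond. A single level serves throughout, B3LYP-D3(BJ)/def2-SVP in the gas phase, for geometries and harmonic frequencies too; throughout this class one molecule becomes another; the two reaction energies told here are taken between the reactant and the product, each at its lowest located minimum, as the product side's energy less the reactant side's; for the free energies every species is an ideal gas at 1 atm and 298.15 K; the entropy term is minus the temperature times the change of entropy, product side less reactant side, a plus sign for entropy lost. This step's reaction energy: -20.4 kcal/mol in electronic energy, -18.3 kcal/mol in free energy; the correction is +2.1 kcal/mol. +1.4 kcal/mol is the entropy term by itself: with the count of molecules unchanged, translation carries over and rotation nearly so; zero-point energy and thermal enthalpy account for the other +0.7 kcal/mol of the correction. Over all 17,607 computed steps in which one molecule becomes another, whatever their class, none larger than 26 non-hydrogen atoms, the corrections have +0.1 kcal/mol as their median, and four in five of them lie from -1.6 kcal/mol to +3.1 kcal/mol; for a step whose class is not counted, that gives the rule by the count of molecules: the electronic reaction energy as it stands, margin 3.0 kcal/mol. In this one class 166 steps are counted: median correction +2.2 kcal/mol, four fifths of them between +1.3 kcal/mol and +3.2 kcal/mol; the step told here stands inside that range. For a further step of the class: add 2.2 kcal/mol to its electronic reaction energy to obtain the one in free energy; margin 1.0 kcal/mol (that range's widest reach from the median: at least four in five of the counted corrections are inside that margin); both margins are on the correction between the two kinds of energy, neither on the level's own error. Here the rule by the count of molecules leaves -20.4 kcal/mol as it stands, and the calculation gives -18.3 kcal/mol: a gap of 2.1 kcal/mol, inside that rule's margin of 3.0 kcal/mol. The class's rule on this step: -20.4 kcal/mol plus 2.2 kcal/mol gives -18.2 kcal/mol, which lies 0.1 kcal/mol from the computed -18.3 kcal/mol, inside the class's margin of 1.0 kcal/mol; of the two the class's rule lands nearer.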